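When `C[C:8]#[N+:4][CH2-:6]` meets the ring double bond of `FC(F)(F)[C:3]1=[CH:2]CCC1`, which carbon of that double bond takes C6 and which takes C8?

Before any number, the structures have to be read. The first molecule is a short chain: C6 carries a formal negative charge, N4 a formal positive charge, and C8 is triply bonded to N4 and bears a methyl group. C8 is thus the substituted end of the chain, and C6, with only hydrogens, is the unsubstituted end. The second molecule is a five-membered ring. Its double bond joins C3, which bears the trifluoromethyl group, to C2, which bears a hydrogen.

Each molecule offers two ends, and there are two ways to pair them. One is drawn as `C[C:8]#[N+:4][CH2-:6].FC(F)(F)[C:3]1=[CH:2]CCC1>>C[C:8]1=[N:4][CH2:6][C@@:3]2(C(F)(F)F)CCC[C@@H:2]12`. Here C8-C2 and C6-C3 form, C2-C3 drops to a single bond, and N4-C8 drops to a double bond. C3 ends up joined to the unsubstituted end, and this is the trifluoromethyl-bearing carbon at unsubstituted carbon path. The other is drawn as `C[C:8]#[N+:4][CH2-:6].FC(F)(F)[C:3]1=[CH:2]CCC1>>C[C:8]1=[N:4][CH2:6][C@H:2]2CCC[C@@:3]12C(F)(F)F`. Here C8-C3 and C6-C2 form, C3-C2 drops to a single bond, and N4-C8 drops to a double bond. C3 ends up joined to the substituted end, and this is the trifluoromethyl-bearing carbon at substituted carbon path.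

Nothing is assumed here about which pairing deserves attention. Three things have to be known. How far have the new bonds come at each transition state? How high is each barrier? Can the two paths be told apart at all?

Progress needs a yardstick, and by bond order is meant the Wiberg bond order in the IAO basis, at B3LYP-D3(BJ)/def2-SVP. Take the pairing that joins C8 to C2: C8-C2 has covered 23% of the way to its product bond order at the transition state of the trifluoromethyl-bearing carbon at unsubstituted carbon path, and C6-C3 has covered 18% of the way to its product bond order. Now the pairing that joins C8 to C3: C8-C3 has covered 19% of the way to its product bond order at the transition state of the trifluoromethyl-bearing carbon at substituted carbon path, and C6-C2 has covered 22% of the way to its product bond order. Does either of these two bonds stand in front of its partner? For this pairing, C6-C2 and C8-C3 are about equally far along at the transition state of the trifluoromethyl-bearing carbon at substituted carbon path.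

Next come the energies, and they need a stated convention: unless something else is named, an energy here is an electronic energy at ωB97M-V/def2-TZVP on geometries from B3LYP-D3(BJ)/def2-SVP in the gas phase and a barrier is counted from the separated molecules. How high is each barrier? In the calculation, the barrier in electronic energy above the separated molecules at ωB97M-V/def2-TZVP//B3LYP-D3(BJ)/def2-SVP in the gas phase on the trifluoromethyl-bearing carbon at substituted carbon path, 2.5 kcal/mol, and that on the trifluoromethyl-bearing carbon at unsubstituted carbon path, 2.8 kcal/mol, are about the same. How wide is the gap between them? The barrier in electronic energy above the separated molecules at ωB97M-V/def2-TZVP//B3LYP-D3(BJ)/def2-SVP in the gas phase of the trifluoromethyl-bearing carbon at unsubstituted carbon path and that of the trifluoromethyl-bearing carbon at substituted carbon path lie 0.3 kcal/mol apart, which counts as about the same. On the question asked at the start, the trifluoromethyl-bearing carbon at substituted carbon path and the trifluoromethyl-bearing carbon at unsubstituted carbon path lie too close to name a winner.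

Does anything set the two transition states apart? Where does each one stand on its path? The transition state is early in both paths. And what of the two forming bonds, compared path against path? The two paths are about the same in the mean share of their change in bond order that the two forming bonds have made and the synchronicity, all at the transition state.

What about the two fused products at the far side of each reaction? The reaction energy in electronic energy between the separate, relaxed molecules of the two sides at ωB97M-V/def2-TZVP//B3LYP-D3(BJ)/def2-SVP in the gas phase on the trifluoromethyl-bearing carbon at substituted carbon path, -80.7 kcal/mol, is higher than that on the trifluoromethyl-bearing carbon at unsubstituted carbon path, -82.0 kcal/mol. One check remains, how far the barrier comparison hangs on the method: the barrier in electronic energy above the separated molecules at B3LYP-D3(BJ)/def2-SVP in the gas phase on the trifluoromethyl-bearing carbon at substituted carbon path, -1.2 kcal/mol, and that on the trifluoromethyl-bearing carbon at unsubstituted carbon path, -0.7 kcal/mol, are about the same.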